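In `Clc1ccccc1/[CH:5]=[CH:9]/[O:2][CH2:7][CH:6]=[CH2:3]` an oxygen atom, O2, joins a vinyl unit, C9 and C5, to an allyl unit, C7, C6 and C3. C5 carries the ortho-chlorophenyl ring, and C3 is an unsubstituted methylene end. On the way to `Clc1ccccc1[C@H:5]([CH2:3][CH:6]=[CH2:7])[CH:9]=[O:2]` the bond C5-C3 forms and the bond O2-C7 breaks. C9-O2 rises to a double bond, and so does C7-C6, whereas C5-C9 drops to a single bond, as does C6-C3. The reacting atoms form a ring of six atoms at the transition state, and its shape on the path treated here is the boat.

From these structures alone, the forecaster reasoned that the aryl group stabilises the starting ether through its conjugation with the neighbouring double bond, and that this conjugation would be given up as C5 becomes tetrahedral. It reasoned that the same ring could support the radical or cationic character developing at C5, which should take something off the climb, though it was probably mistaken about the cationic character, as C5 is the electron-rich, enolate-like end of the vinyl unit. The forecaster argued that a boat arrangement would cost extra against a chair through eclipsing of the two fragments. For the reaction energy, the forecaster thought that the new carbonyl group should outweigh what is given up, and that the lost conjugation would take back only a small part.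

Any value needs its convention fixed beforehand: the level is ωB97M-V/def2-TZVP//B3LYP-D3(BJ)/def2-SVP in the gas phase and the energies are given in electronic energy, unless something else is named; a barrier is counted from the reactant at its lowest located minimum. For this saddle point the calculation gives a 36.7 kcal/mol barrier in electronic energy above the reactant at its lowest located minimum at ωB97M-V/def2-TZVP//B3LYP-D3(BJ)/def2-SVP in the gas phase. The blind forecast of 33.0 kcal/mol for the barrier in electronic energy above the reactant at its lowest located minimum at ωB97M-V/def2-TZVP//B3LYP-D3(BJ)/def2-SVP in the gas phase was 3.7 kcal/mol too low. The product side is described by a reaction energy of -16.0 kcal/mol in electronic energy between the separate, relaxed molecules of the two sides at ωB97M-V/def2-TZVP//B3LYP-D3(BJ)/def2-SVP in the gas phase. On that quantity, the blind forecast of -17.0 kcal/mol for the reaction energy in electronic energy between the separate, relaxed molecules of the two sides at ωB97M-V/def2-TZVP//B3LYP-D3(BJ)/def2-SVP in the gas phase was 1.0 kcal/mol too low, which counts as a hit.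

The starting point of the count is the next variable. Following the path back from the saddle point ends in a minimum of its own, and counting from there yields a 36.1 kcal/mol barrier in electronic energy above the minimum at the reactant end of the path at ωB97M-V/def2-TZVP//B3LYP-D3(BJ)/def2-SVP in the gas phase.

The level of theory can be exchanged on unchanged geometries: the barrier in electronic energy above the reactant at its lowest located minimum in the gas phase, always with the saddle point and the minima on both sides as optimised at B3LYP-D3(BJ)/def2-SVP, comes to 29.7 kcal/mol at B3LYP-D3(BJ)/def2-SVP, 28.3 kcal/mol at B3LYP-D3(BJ)/6-31G(d), 38.3 kcal/mol at M06-2X/6-31G(d), 38.2 kcal/mol at M06-2X/def2-TZVP and 36.7 kcal/mol at ωB97M-V/def2-TZVP. Taking the geometry's own level as reference, set against B3LYP-D3(BJ)/def2-SVP, B3LYP-D3(BJ)/6-31G(d)//B3LYP-D3(BJ)/def2-SVP lowers the barrier, counted from the reactant at its lowest located minimum, by 1.4 kcal/mol, both in electronic energy in the gas phase. With the other functional, set against B3LYP-D3(BJ)/def2-SVP, M06-2X/6-31G(d)//B3LYP-D3(BJ)/def2-SVP raises the barrier, counted from the reactant at its lowest located minimum, by 8.6 kcal/mol, both in electronic energy in the gas phase, and set against B3LYP-D3(BJ)/def2-SVP, M06-2X/def2-TZVP//B3LYP-D3(BJ)/def2-SVP raises the barrier, counted from the reactant at its lowest located minimum, by 8.6 kcal/mol, both in electronic energy in the gas phase.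

The medium comes last, in two continuum descriptions of two solvents. For toluene, going from the gas phase to a conductor-like polarizable continuum model of toluene at B3LYP-D3(BJ)/def2-SVP, in electronic energy, moves the barrier, counted from the reactant at its lowest located minimum, by 0.5 kcal/mol, which counts as about the same, and going from the gas phase to the SMD (solvation model based on density) continuum model of toluene at B3LYP-D3(BJ)/def2-SVP, in electronic energy, moves the barrier, counted from the reactant at its lowest located minimum, by 0.2 kcal/mol, which counts as about the same. For acetonitrile, going from the gas phase to a conductor-like polarizable continuum model of acetonitrile at B3LYP-D3(BJ)/def2-SVP, in electronic energy, moves the barrier, counted from the reactant at its lowest located minimum, by 1.0 kcal/mol, which counts as about the same, and going from the gas phase to the SMD (solvation model based on density) continuum model of acetonitrile at B3LYP-D3(BJ)/def2-SVP, in electronic energy, moves the barrier, counted from the reactant at its lowest located minimum, by 0.4 kcal/mol, which counts as about the same.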